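The heavy atoms of the bonds to be made and broken carry their labels in the drawn reaction: `CC(C)(C)[CH2:3][CH2:4][O:7][CH:6]=[O:2]>>CC(C)(C)[CH:3]=[CH2:4].[O:7]=[CH:6][OH:2]`. The step drawn here, read from left to right, is an ester pyrolysis (syn elimination of an acid from a carboxylic or carbonic ester). One bond has to be made, H3-O2, and two have to be broken, H3-C3 and C4-O7. The starting material, `CC(C)(C)[CH2:3][CH2:4][O:7][CH:6]=[O:2]`, is a formate ester with an open chain and no formal charge. Its chain has two methylene carbons, C3 and C4. C3 bears a tert-butyl group, two hydrogens and C4, and H3 is one of those two hydrogens. C4 bears two hydrogens and the ester oxygen O7. O7 is joined to C6, the formyl carbon, which bears one hydrogen and the carbonyl oxygen O2. The tert-butyl group has the same bonds on both sides of the arrow, and its three methyl groups stand on the carbon joined to C3. H3 sits on the carbon next to the one that bears O7, and the oxygen that receives it lies at the far end of the ester group. The chain of atoms from C3 to O2 runs through C4, O7 and C6. These five atoms and H3 are the reacting atoms, and at the saddle point they form a ring of six atoms. Two neutral molecules come out. One is `[CH2:4]=[CH:3]C(C)(C)C`, an alkene with a new C3-C4 double bond, where C3 keeps the tert-butyl group and one hydrogen and C4 keeps its two hydrogens. The other is `[O:7]=[CH:6][OH:2]`, formic acid, where C6 keeps its hydrogen and now bears O7 as the carbonyl oxygen and O2 as the hydroxyl oxygen that holds H3. Gas phase, electronic energies, barriers from the reactant at its lowest located minimum; the geometries come from B3LYP-D3(BJ)/def2-SVP. From B3LYP/def2-SVP to B3LYP-D3(BJ)/def2-SVP this step's barrier goes from 48.9 kcal/mol to 47.9 kcal/mol: by -1.0 kcal/mol. Its class, 95 steps computed alike, has a median of -0.2 kcal/mol for that change, with eight of ten from -1.1 kcal/mol to +0.7 kcal/mol: this step lies inside that span. Between B3LYP/def2-SVP and B3LYP-D3(BJ)/def2-SVP the class's median move is small, -0.2 kcal/mol: on a next step of this class computed alike it is the allowance that counts: 0.9 kcal/mol around the barrier at B3LYP/def2-SVP with the median added, as in eight of ten or more of these steps. On this step itself 48.9 kcal/mol with the median added gives 48.7 kcal/mol, 0.8 kcal/mol from the 47.9 kcal/mol at B3LYP-D3(BJ)/def2-SVP: within that allowance; without the median added the miss is 1.0 kcal/mol; this step is one of the 95 steps counted.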